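Note to self, start with the drawing, `NO[C:6](=O)[CH2:7][CH2:2][CH:8]=O>>[CH2:2]=[CH2:7].NO[C:6](=O)[CH:8]=O`: C6, C7, C2 and C8 run as one unbranched chain, with a carbonyl carbon at each end and two methylene carbons between. C6 carries a doubly bonded oxygen and a singly bonded oxygen, and that second oxygen bears an amino group. C8 is an aldehyde carbon, with its doubly bonded oxygen and one hydrogen. C7 and C2 each carry two hydrogens and no heteroatom.

The steps of one class all share one pattern of changing bonds between the same elements; in this step a carbon-carbon bond forms, two carbon-carbon bonds break and a carbon-carbon single bond becomes a double bond; the members are steps that start from one molecule, taken from two public data sets and computed anew.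

For the class it counts which bonds change and which of them share an atom, nothing else in the molecule; no member has more than 10 non-hydrogen atoms.

Now the step itself, for this chain: one molecule in, two molecules out. C7-C6 breaks at one end of the methylene pair, and C2-C8 breaks at the other. C7-C2 rises to a double bond. C6-C8 forms between the two carbonyl carbons, which share no bond in the reactant. At the saddle point the reacting atoms C6, C7, C2 and C8 form a ring of four atoms. What is new in the products: `[CH2:2]=[CH2:7]` is ethene, with C2 and C7 as the two methylene ends of the double bond. In `NO[C:6](=O)[CH:8]=O` the two carbonyl carbons are directly bonded, C6 bearing C8 where it bore C7, and C8 bearing C6 where it bore C2.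

In this class one molecule passes through the saddle point; level, geometries and harmonic frequencies: B3LYP-D3(BJ)/def2-SVP; an ideal gas, 298.15 K, 1 atm; barriers count from the minimum at the reactant end of the path.

Zero-point energy, thermal enthalpy and entropy all change on the way up; the first two changes, and minus the temperature times the third, make the electronic barrier a free energy of activation.

In free energy the barrier of this step reads 87.8 kcal/mol, in electronic energy 90.2 kcal/mol: they differ by the correction, -2.4 kcal/mol.

Among 406 steps of this class the correction runs from -3.5 kcal/mol to -1.0 kcal/mol in four cases of five, with -2.1 kcal/mol as its median; the step told here lies inside that range.

With 2.1 kcal/mol taken off, the electronic barrier met the barrier in free energy within 1.4 kcal/mol in at least four of five counted steps; the same serves for a further step of the class.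

Here: 88.1 kcal/mol with the median correction, 87.8 kcal/mol by the calculation: 0.3 kcal/mol apart, inside the margin.

How often such an estimate holds was counted on some computed cases of the class; for further cases it may hold less often.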